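`CC(=O)[C:7]#[N+:5][N-:3]C.CO[C:6]#[C:1]C`

Five atoms, C7, N5 and N3 of one partner and C6 and C1 of the other, make up the ring in which the bonds change in `CC(=O)[C:7]#[N+:5][N-:3]C.CO[C:6]#[C:1]C>>CO[c:6]1[c:7](C(C)=O)[n:5][n:3](C)[c:1]1C`. As drawn, from left to right, this step is a 1,3-dipolar cycloaddition of a nitrile imine to an alkyne. In `CC(=O)[C:7]#[N+:5][N-:3]C`, C7 carries the acetyl group and is bonded to N5, and N5 is bonded to N3, which carries a methyl group. In `CO[C:6]#[C:1]C`, C6 carries the methoxy group, C1 carries a methyl group, and these two carbons are joined by a triple bond. The new bonds are C7-C6 and N3-C1, and they close one ring. In `CO[c:6]1[c:7](C(C)=O)[n:5][n:3](C)[c:1]1C`, that ring runs through C7, N5, N3, C1 and C6, with the acetyl group still on C7 and the methoxy group still on C6.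

How high is the barrier to closing this ring? From which starting point is that height counted, and how far does the number move when the same geometries are taken to other levels of theory?

What follows is electronic energy at ωB97M-V/def2-TZVP on geometries from B3LYP-D3(BJ)/def2-SVP in the gas phase, with each barrier counted from the separated molecules, wherever nothing else is named. On that footing, the step has a barrier of 10.3 kcal/mol above the separated molecules, in electronic energy at ωB97M-V/def2-TZVP//B3LYP-D3(BJ)/def2-SVP in the gas phase. The separated molecules are one possible zero. The two partners also form a complex at the reactant end of the path, and that minimum offers a second starting point. From the complex, the calculation yields a barrier of 15.7 kcal/mol above the complex of the two partners, in electronic energy at ωB97M-V/def2-TZVP//B3LYP-D3(BJ)/def2-SVP in the gas phase. How far apart do the two zeros lie? Counted from the complex of the two partners the barrier in electronic energy at B3LYP-D3(BJ)/def2-SVP in the gas phase is 7.5 kcal/mol higher than counted from the separated molecules. The depth of the complex is no sharp number here: in a double-zeta basis close partners borrow each other's basis functions, and that lowers both the complex and the transition state by a few kcal/mol against the separated molecules.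

The next question concerns the level of theory: what do other levels give on the same geometries? With the saddle point and the minima on both sides kept as optimised at B3LYP-D3(BJ)/def2-SVP, the barrier in electronic energy above the separated molecules in the gas phase comes to 6.3 kcal/mol at B3LYP-D3(BJ)/def2-SVP, 12.2 kcal/mol at B3LYP/6-31G(d), 12.8 kcal/mol at M06-2X/def2-TZVP, 10.8 kcal/mol at ωB97X-D/6-311+G(d,p) and 10.3 kcal/mol at ωB97M-V/def2-TZVP. Three of these levels can each be set against the level of the geometries. Level by level, with B3LYP-D3(BJ)/def2-SVP as the reference, B3LYP/6-31G(d)//B3LYP-D3(BJ)/def2-SVP gives a barrier, counted from the separated molecules, that is 5.9 kcal/mol higher, in electronic energy in the gas phase. Next, with B3LYP-D3(BJ)/def2-SVP as the reference, M06-2X/def2-TZVP//B3LYP-D3(BJ)/def2-SVP gives a barrier, counted from the separated molecules, that is 6.5 kcal/mol higher, in electronic energy in the gas phase. Finally, with B3LYP-D3(BJ)/def2-SVP as the reference, ωB97X-D/6-311+G(d,p)//B3LYP-D3(BJ)/def2-SVP gives a barrier, counted from the separated molecules, that is 4.5 kcal/mol higher, in electronic energy in the gas phase.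

Where does the step lead? The step has a -103.8 kcal/mol reaction energy between the minima at the two ends of the path, in electronic energy at B3LYP-D3(BJ)/def2-SVP in the gas phase. The path has a -108.6 kcal/mol reaction energy between the minima at the two ends of the path, in electronic energy at ωB97M-V/def2-TZVP//B3LYP-D3(BJ)/def2-SVP in the gas phase.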